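`C[CH:5]=[O:4].C#[C:2][NH:3]C`

What sits at the reacting atoms as drawn? On one side a methyl group and a hydrogen sit on the carbonyl carbon C5, which is double-bonded to O4. On the other side a nitrogen, N3, bearing a methyl group and a hydrogen, is joined to C2, the inner carbon of a terminal triple bond: `C[CH:5]=[O:4].C#[C:2][NH:3]C>>C#[C:2][O:4][CH:5](C)[NH:3]C`.

A carbon-nitrogen bond forms, a carbon-oxygen bond forms, a carbon-nitrogen bond breaks and a carbon-oxygen double bond becomes a single bond: this step and the other members of its class, steps that start from two molecules, taken from a public data set and computed anew, share this pattern of bonds.

In the steps of one class the same bonds change and the same ones share an atom; the members have at most 10 non-hydrogen atoms.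

What are the two molecules? The first is acetaldehyde, and its reacting bond is the carbonyl double bond C5-O4. The second is a secondary amine with an ethynyl group on its nitrogen, and its reacting bond is N3-C2, the single bond from that nitrogen to the alkyne.

Which bonds change, and between which atoms? The nitrogen changes partner: N3-C2 breaks and N3-C5 forms. The carbonyl oxygen takes the place on the alkyne carbon: C2-O4 forms, and C5-O4 drops to a single bond.

Which atoms make up the reacting core? At the saddle point N3, C2, O4 and C5 form a ring of four atoms, in which N3 and O4 each stand between C2 and C5.

What is new in the product? C5 now bears O4 through a single bond, N3, its methyl group and its hydrogen, and an ether oxygen and an amine nitrogen share that carbon. C2 bears O4 in place of N3, and the ethynyl unit now hangs on oxygen.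

In this class two molecules meet at the saddle point; its barriers here are measured from the separated molecules, at B3LYP-D3(BJ)/def2-SVP, on that level's own geometries and harmonic frequencies, each gas ideal at 1 atm, 298.15 K. A Gibbs free energy of activation adds to the electronic barrier the changes in zero-point energy, thermal enthalpy and, times minus the temperature, entropy. This step's barrier goes from 42.4 kcal/mol in electronic energy to 57.4 kcal/mol in free energy: by +15.0 kcal/mol. At the saddle point the two partners travel and tumble as one body; the free motion that is lost shows in the entropy term, +13.7 kcal/mol by itself. Four in five of 120 counted steps of the class show a correction from +11.8 kcal/mol to +15.4 kcal/mol, median +14.0 kcal/mol; this step's correction lies inside that range. With 14.0 kcal/mol added, the electronic barrier met the barrier in free energy within 2.2 kcal/mol in at least four of five counted steps; the same serves for a further step of the class. 42.4 kcal/mol plus 14.0 kcal/mol makes 56.4 kcal/mol; computed: 57.4 kcal/mol; the gap, 1.0 kcal/mol, lies inside the margin.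

How often such an estimate holds was counted on some computed cases of the class; for further cases it may hold less often.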